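I start with what is drawn: `O=[C:6](c1ccccc1)/[CH:5]=[CH:8]/CCc1ccccc1.OCC[S-:3]>>[O-]/[C:6](c1ccccc1)=[CH:5]/[C@@H:8](CCc1ccccc1)[S:3]CCO`. On the left stands the substrate. C6 carries the carbonyl oxygen and a phenyl ring. C6 is joined to C5, and C5 is double-bonded to C8. C8 carries a chain of two methylene groups that ends in a second phenyl ring. Its partner is the hydroxyethanethiolate, with the negative charge on S3 and a hydroxyl group at the far end of a two-carbon chain. On the right, C8 is bonded to S3 and the negative charge sits on the oxygen. I read the changes off the two sides. C8-S3 forms. C5-C8 falls to a single bond. C6-C5 becomes a double bond, and the bond from C6 to its oxygen falls to a single bond.

The reaction is a conjugate addition of a thiolate to an unsaturated carbonyl compound.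

Before any number, I take up the forecast. The forecaster was shown the structures, the changing bonds, the method and what was asked, and no number. The forecaster reasoned that a soft, polarisable thiolate would attack this kind of carbonyl compound easily. It thought the alkyl chain on C8 would make that carbon less electrophilic and add to the barrier. It mistakenly expected the phenyl on C6 to spread the developing charge, if only modestly, and it judged that this would still help; in fact, resonance shares the enolate's charge between the oxygen and C5 and cannot carry it into a group on C6. The forecaster concluded that a real barrier would remain. It argued that C8-S3 should be long at the transition state because sulfur bonds are long. It also reasoned that the energy should change gently with that distance. It inferred the length by adding a stretch to an estimate of the final bond.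

Now I need the calculation's terms. Both energies and geometries were computed with OrbMol v2 (a neural network potential). The potential aims to copy ωB97M-V with def2-TZVPD. A small network taught on similar steps at the potential's target DFT level corrected both geometries and energies. For the energies, barriers are counted from the complex of the two partners, as gas-phase electronic energy.

How high is the step? The calculation gives it an activation barrier of 7.4 kcal/mol, and the blind forecast of 8.0 kcal/mol for the barrier came out 0.6 kcal/mol too high. A single conformer and arrangement of the partners was followed, and a lower one is not ruled out.

Next I set the product beside the reactants. This step carries a reaction energy of -3.8 kcal/mol, from start to end of the path.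

How far have the bonds come? The charges and the Wiberg bond orders come from GFN2-xTB. I read C8-S3 with a bond order of 0.35 in the transition structure, C5-C8 with a bond order of 1.53 and C6-C5 with a bond order of 1.21.

I turn to the charge on each partner. Here, the hydroxyethanethiolate has given up electron density at the transition state, and the substrate has taken up electron density at the transition state.

One length remains, that of the new bond. The computation shows C8-S3 at 1.87 Å at the path's product end. Against that stands C8-S3 measuring 2.48 Å at the transition state, and the forecast of 2.40 Å for C8-S3 came out 0.08 Å too short. The saddle point lies below the separated partners.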